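`N#[C:6][N+:5]#[C-:4].C=[C:1]=[O:9]`

Before trusting any arrow, ask which atoms are involved at all. The reacting atoms form a ring of five at the transition state, and all of its members carry the changing bonds: C1 and O9 from the one partner, C4, N5 and C6 from the other. The partners are `N#[C:6][N+:5]#[C-:4]` and `C=[C:1]=[O:9]`, and the product is `C=[C:1]([O:9][C:4]#[N:5])[C:6]#N`.

What can be read off the drawings? In the isocyanide partner the terminal carbon C4 carries a formal negative charge and N5 a formal positive one, and N5 holds the cyano carbon C6. In the other partner C1 is the central carbon, doubly bonded to O9 and to a methylene end. In the product O9 is attached to C4, and C1 is attached to C6. Two bonds form: O9-C4 forms and C1-C6 forms. One bond breaks: C6-N5 breaks. The cyano group has thus moved from nitrogen to carbon, and what remains of its former partner hangs on oxygen.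

That leaves several things unknown. Where do the atoms stand at the reactant end of the stretch in which the bonds change, and what does that position cost? Where on that stretch does the transition state lie? How high is it? And does C6 let go of N5 in the same movement in which the new bonds are made, or at another time?

Two conventions have to be fixed, or the numbers mean nothing. For the bonds, by bond order is meant the Wiberg bond order in the IAO basis. For the energies, what follows is electronic energy at B3LYP-D3(BJ)/def2-SVP in the gas phase wherever nothing else is named, with each barrier counted from the complex of the two partners.

Now to the reactant end, where the thing to look at is the distance between oxygen and the isocyanide carbon, next to the bond that still holds the cyano group. In the calculation, 4% into the stretch of the path in which the bonds change, the electronic energy at B3LYP-D3(BJ)/def2-SVP in the gas phase stands at 26.4 kcal/mol above the complex of the two partners; O9-C4 is 2.05 Å long (bond order 0.18), C1-C6 is 2.49 Å long (0.03), C6-N5 is 1.32 Å long (1.19).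

The next thing a sceptic wants is the position of the top. On this path the transition state comes at 47% of the stretch of the path in which the bonds change. Its height is the following question. The computed path has a barrier of 69.0 kcal/mol in electronic energy above the complex of the two partners at B3LYP-D3(BJ)/def2-SVP in the gas phase. Does a second method change the figure? Single points on the same geometries yield a barrier of 71.2 kcal/mol in electronic energy above the complex of the two partners at ωB97M-V/def2-TZVP//B3LYP-D3(BJ)/def2-SVP in the gas phase.

What remains is the sequence. The breaking bond is the one to set against each of the two new ones. As for the oxygen side, along the path O9-C4 changes before C6-N5. As for the carbon side, along the path C1-C6 changes before C6-N5.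

Finally the product end, where the point of interest is how much contact remains between C6 and N5 once the two new bonds stand. There, 98% into the stretch of the path in which the bonds change, the electronic energy at B3LYP-D3(BJ)/def2-SVP in the gas phase stands at 23.0 kcal/mol above the complex of the two partners; O9-C4 is 1.30 Å long (bond order 1.15), C1-C6 is 1.45 Å long (1.05), C6-N5 is 2.01 Å long (0.18).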